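I have two molecules in front of me and two ways to join them. Both paths start from the same pair: `[N-:3]=[N+:5]=[O:6]` and `C[C:8](C1OCCO1)=[CH2:4]`. I read the labels. N3 is the terminal nitrogen, N5 the central one, O6 the oxygen. In the alkene, C4 is the methylene end. C8 is the substituted carbon: it carries a methyl group and a dioxolane ring, a five-membered ring with two oxygens. Each end of the three-atom chain has to find a carbon.

The fork is a question of pairing. One path is drawn as `[N-:3]=[N+:5]=[O:6].C[C:8](C1OCCO1)=[CH2:4]>>C[C@@:8]1(C2OCCO2)[O:6][N:5]=[N:3][CH2:4]1`. Here O6-C8 forms and N3-C4 forms. The substituted carbon ends up on oxygen, in `C[C@]1(C2OCCO2)CN=NO1`. The other path is drawn as `[N-:3]=[N+:5]=[O:6].C[C:8](C1OCCO1)=[CH2:4]>>C[C@:8]1(C2OCCO2)[N:3]=[N:5][O:6][CH2:4]1`. Here O6-C4 forms and N3-C8 forms. The substituted carbon ends up on nitrogen, in `C[C@@:8]1(C2OCCO2)[CH2:4][O:6][N:5]=[N:3]1`. The same five atoms close a ring either way. On both paths C8-C4 drops to a single bond and O6-N5 drops to a single bond. The pairing is what differs.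

That leaves me three questions. How far have the new bonds come at each transition state? How high is each barrier? Which pairing has the lower one? I leave them open and walk each path in turn.

I start with the substituted carbon at oxygen path. I bring O6 to C8 and N3 to C4. At the transition state the reacting atoms form a ring of five atoms. The optimised structure has lengths of 2.12 Å for O6-C8 and 2.00 Å for N3-C4 at the transition state of the substituted carbon at oxygen path. Distances tell me where the atoms stand. For progress I need bond orders, and bond orders are Wiberg bond orders in the IAO basis, at B3LYP-D3(BJ)/def2-SVP. The two forming bonds have made 39% of their change in bond order on average at the transition state of the substituted carbon at oxygen path.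

Now I turn to the substituted carbon at nitrogen path. O6 meets C4 here, and N3 meets C8. Again the reacting atoms form a ring of five atoms at the transition state. The computed structure shows lengths of 2.07 Å for O6-C4 and 2.05 Å for N3-C8 at the transition state of the substituted carbon at nitrogen path. The two forming bonds have made 40% of their change in bond order on average.

The geometry is settled, and I move to energy. I fix the convention: unless something else is named, an energy here is an electronic energy at ωB97M-V/def2-TZVP on geometries from B3LYP-D3(BJ)/def2-SVP in the gas phase and a barrier is counted from the separated molecules. Now the question of height. From the substituted carbon at nitrogen path to the substituted carbon at oxygen path the barrier in electronic energy above the separated molecules at ωB97M-V/def2-TZVP//B3LYP-D3(BJ)/def2-SVP in the gas phase goes down by 1.4 kcal/mol, from 28.8 kcal/mol to 27.4 kcal/mol. I commit to the verdict: the substituted carbon at oxygen path is favoured over the substituted carbon at nitrogen path, of the paths computed.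

Next I ask what sets the two transition states apart. How evenly do the two new bonds share the work within each path? The synchronicity at the transition state of the substituted carbon at oxygen path, 0.83, is smaller than that at the transition state of the substituted carbon at nitrogen path, 0.94. Where does each transition state stand along its path? The transition state is early in both paths.

I look at the far side of each path. Both products hold a five-membered ring, with the ring oxygen on C8 in one and on C4 in the other. How do the two reaction energies stand? The reaction energy in electronic energy between the separate, relaxed molecules of the two sides at ωB97M-V/def2-TZVP//B3LYP-D3(BJ)/def2-SVP in the gas phase on the substituted carbon at nitrogen path, -13.7 kcal/mol, is higher than that on the substituted carbon at oxygen path, -15.7 kcal/mol.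

One comparison remains: the same two barriers at the level that gave the geometries. The barrier in electronic energy above the separated molecules at B3LYP-D3(BJ)/def2-SVP in the gas phase on the substituted carbon at nitrogen path, 23.6 kcal/mol, is higher than that on the substituted carbon at oxygen path, 21.8 kcal/mol.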